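Which bonds have to be made and broken in `CC(=O)c1cc[c:2]([N:7]=[N+:4]=[N-:8])[n:9]c1>>CC(=O)c1cc[c:2]2[n:7][n:4][n:8][n:9]2c1`? Look at the azide chain. It stands on C2 and runs N7, N4, N8, with a formal plus charge on N4 and a formal minus charge on N8. C2 is also bonded to N9 of the six-membered ring, and N9 has two bonded neighbours on the left-hand side. N8 has one, N4. Now read the right-hand side: N9-N8 forms, and that is the one new bond. Is anything broken? As drawn, nothing is. Other bonds stay in place and change their order: C2-N7 gains double-bond character, N4-N7 and C2-N9 become single in the product's Kekulé form, and the computed bond order of N4-N8 goes down, though that form still shows it as double. Count the new ring: C2, N7, N4, N8 and N9 make five atoms, fused to the six-membered ring, and the formal charges are gone. The step drawn here, read from left to right, is an azide-tetrazole ring closure.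

You have this saddle point and the minima on both sides of it as optimised at B3LYP-D3(BJ)/def2-SVP. Two other levels, PBE0-D3(BJ)/def2-SVP and ωB97X-D/def2-TZVP, are single points on those same structures. What does each of them do to the barrier? And how high is the barrier at each one? For the energies that come now, unless something else is named, an energy here is an electronic energy at B3LYP-D3(BJ)/def2-SVP in the gas phase, and a barrier is counted from the reactant at its lowest located minimum.

Take the shifts one at a time, beginning with the level that shares its basis set with the geometry's own level. Set against B3LYP-D3(BJ)/def2-SVP, PBE0-D3(BJ)/def2-SVP//B3LYP-D3(BJ)/def2-SVP moves the barrier, counted from the reactant at its lowest located minimum, by 0.2 kcal/mol, which counts as about the same, both in electronic energy in the gas phase. Next comes the level that differs in both parts of its name. Set against B3LYP-D3(BJ)/def2-SVP, ωB97X-D/def2-TZVP//B3LYP-D3(BJ)/def2-SVP raises the barrier, counted from the reactant at its lowest located minimum, by 1.4 kcal/mol, both in electronic energy in the gas phase.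

Those are the shifts. What are the barriers themselves, taken in the same order? The barrier in electronic energy above the reactant at its lowest located minimum in the gas phase, always with the saddle point and the minima on both sides as optimised at B3LYP-D3(BJ)/def2-SVP, comes to 20.7 kcal/mol at B3LYP-D3(BJ)/def2-SVP, 20.9 kcal/mol at PBE0-D3(BJ)/def2-SVP and 22.1 kcal/mol at ωB97X-D/def2-TZVP.

Now look at the two ends of the step. Where does the fused product stand against the azide? The calculation arrives at a reaction energy in electronic energy between the separate, relaxed molecules of the two sides at B3LYP-D3(BJ)/def2-SVP in the gas phase that comes to 2.4 kcal/mol. Next comes a reaction energy in electronic energy between the separate, relaxed molecules of the two sides at PBE0-D3(BJ)/def2-SVP//B3LYP-D3(BJ)/def2-SVP in the gas phase that comes to -1.9 kcal/mol. The third figure is a reaction energy in electronic energy between the separate, relaxed molecules of the two sides at ωB97X-D/def2-TZVP//B3LYP-D3(BJ)/def2-SVP in the gas phase that comes to -1.9 kcal/mol.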